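On seeing `N/[N:5]=[C:8](N)\[C:1](N)=[N:7]\O` beside `N[c:8]1[c:1](N)[n:7](O)[n:5]1N`, the forecaster thought of a ring closure of a conjugated chain with four pi electrons. The chain can be read off the drawing. N5 is doubly bonded to C8, C8 is singly bonded to C1, and C1 is doubly bonded to N7. N5 carries an amino group, N7 a hydroxyl group, and each of the two carbons an amino group of its own. In the product the chain has become a ring of four atoms, and the one new bond is N7-N5.

How costly would the closure be? The forecaster reasoned that two pi bonds would be given up for one sigma bond and one pi bond in a small ring. It expected the product to lie above the reactant in energy. The forecaster argued that the two ends of the chain would have to turn in the same sense before the new bond could become strong, and that this turning would break the conjugation of the chain. The lone pairs on the two nitrogen ends were expected to repel each other on approach. The forecaster judged that the amino groups on the carbons would make this repulsion worse. From all this it guessed a barrier that it counted among the high ones for ring closures of this family.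

Where on the way would the saddle point lie? The forecaster reasoned that a step so much against the energy gradient should have a late transition state. The new nitrogen-nitrogen contact should then already be drawn in from a nonbonded distance, yet it was expected to remain stretched against the final single bond.

Now the geometry. In the calculation the reacting atoms N5, C8, C1 and N7 form a ring of four atoms at the saddle point, which carries a single imaginary frequency of 274i cm-1. The optimised structure has N7-N5 at 2.02 Å at the transition state. On the distance at the saddle point, the forecast of 1.90 Å for N7-N5 came out 0.12 Å too short, which counts as a hit. The closed ring shows N7-N5 at 1.59 Å at the product end of the path.

What does the climb cost? For what follows, energies are given in electronic energy at ωB97M-V/def2-TZVP//B3LYP-D3(BJ)/def2-SVP in the gas phase, unless something else is named, and a barrier is counted from the minimum at the reactant end of the path. The computed path leads over a 68.5 kcal/mol barrier in electronic energy above the minimum at the reactant end of the path at ωB97M-V/def2-TZVP//B3LYP-D3(BJ)/def2-SVP in the gas phase. The blind forecast of 49.0 kcal/mol for the barrier in electronic energy above the minimum at the reactant end of the path at ωB97M-V/def2-TZVP//B3LYP-D3(BJ)/def2-SVP in the gas phase came out 19.5 kcal/mol too low. The closed ring is reached with a reaction energy of 53.6 kcal/mol in electronic energy between the minima at the two ends of the path at ωB97M-V/def2-TZVP//B3LYP-D3(BJ)/def2-SVP in the gas phase.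

How far have the bonds come at the top? A word on the measures: the bond orders are of Wiberg's kind, in the IAO basis and the charges are IAO charges, at B3LYP-D3(BJ)/def2-SVP. The saddle point shows a bond order of 0.52 for N7-N5 at the transition state and a bond order of 1.51 for C1-C8. The two carbon-nitrogen bonds of the chain stand at a bond order of 1.14 for C1-N7 and a bond order of 1.09 for C8-N5. The calculation also says that along the path the bonds change in one stage. For the new bond, N7-N5 has made 59% of its change in bond order at the transition state. As to the place of the saddle point on the path, the blind forecast that the transition state would be late does not hold: the transition state is central.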